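Both paths start from the same two molecules, `c1ccc([C:9]#[N+:3][S-:6])cc1` and `c1coc(C[C:5]#[CH:4])n1`. In the sulfur-bearing molecule a phenyl ring stands on C9, C9 is triply bonded to N3, and N3 carries S6, with a formal plus charge on N3 and a formal minus charge on S6. In the other molecule C5 and C4 share a triple bond. C4 carries a hydrogen, and C5 carries a methylene group. That group leads on to a five-membered ring holding one oxygen and one nitrogen. Whichever way the molecules meet, C9 and S6 each take up one carbon of the triple bond, N3 stays bonded to both of them, the phenyl ring stays on C9, and the methylene group stays on C5. Each product holds a new five-membered ring of three carbons, one nitrogen and one sulfur, with the nitrogen and the sulfur joined.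

What separates the two paths? It is the question of which carbon of the triple bond goes to which end of the chain. On the substituted carbon at sulfur path, drawn as `c1ccc([C:9]#[N+:3][S-:6])cc1.c1coc(C[C:5]#[CH:4])n1>>c1ccc(-[c:9]2[n:3][s:6][c:5](Cc3ncco3)[cH:4]2)cc1`, C9-C4 forms and S6-C5 forms. Its product, `c1ccc(-c2cc(Cc3ncco3)sn2)cc1`, has the carbon with the methylene group bonded to sulfur. On the substituted carbon at carbon path, drawn as `c1ccc([C:9]#[N+:3][S-:6])cc1.c1coc(C[C:5]#[CH:4])n1>>c1ccc(-[c:9]2[n:3][s:6][cH:4][c:5]2Cc2ncco2)cc1`, C9-C5 forms and S6-C4 forms. Its product, `c1ccc(-[c:9]2[n:3][s:6][cH:4][c:5]2Cc2ncco2)cc1`, has the carbon with the methylene group bonded to C9 and the hydrogen-bearing carbon bonded to sulfur.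

How far apart do the reacting atoms stand at each transition state? Where C5 is on its way to S6, the optimised structure has lengths of 2.27 Å for C9-C4 and 2.79 Å for S6-C5 at the transition state of the substituted carbon at sulfur path. The rival saddle point has lengths of 2.34 Å for C9-C5 and 2.65 Å for S6-C4 at the transition state of the substituted carbon at carbon path.

How high does each path go? For the energies that come now, unless the sentence names something else, read every energy as electronic energy at ωB97M-V/def2-TZVP on geometries from B3LYP-D3(BJ)/def2-SVP in the gas phase and every barrier as measured from the separated molecules. With both transition states in hand, the barrier in electronic energy above the separated molecules at ωB97M-V/def2-TZVP//B3LYP-D3(BJ)/def2-SVP in the gas phase on the substituted carbon at carbon path, 9.9 kcal/mol, and that on the substituted carbon at sulfur path, 10.7 kcal/mol, are about the same.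

Does either path stand apart from the other? In the calculation, the barrier in electronic energy above the separated molecules at ωB97M-V/def2-TZVP//B3LYP-D3(BJ)/def2-SVP in the gas phase of the substituted carbon at sulfur path and that of the substituted carbon at carbon path lie 0.8 kcal/mol apart, which counts as about the same. The substituted carbon at carbon path and the substituted carbon at sulfur path lie too close to name a winner.

How far has each path come on reaching its transition state? Progress here is counted by bond order, and by bond order is meant the Wiberg bond order in the IAO basis, at B3LYP-D3(BJ)/def2-SVP. Across the pair, the transition state is early in both paths. Set side by side, the two paths are about the same in the mean share of their change in bond order that the two forming bonds have made and the synchronicity, all at the transition state.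

What does the balance of the new bonds look like within a single path? Take the ring closure that joins S6 to the hydrogen-bearing carbon. At the transition state of the substituted carbon at carbon path, S6-C4 and C9-C5 are about equally far along.

What of the far end of each path? The two products are isomers, each with the new ring in place and differing in where the methylene group stands on it. Computed from the relaxed molecules, the reaction energy in electronic energy between the separate, relaxed molecules of the two sides at ωB97M-V/def2-TZVP//B3LYP-D3(BJ)/def2-SVP in the gas phase on the substituted carbon at carbon path, -87.0 kcal/mol, and that on the substituted carbon at sulfur path, -87.1 kcal/mol, are about the same.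

A final look goes to the barriers on the geometry's own footing. There, the barrier in electronic energy above the separated molecules at B3LYP-D3(BJ)/def2-SVP in the gas phase on the substituted carbon at carbon path, 5.9 kcal/mol, and that on the substituted carbon at sulfur path, 6.7 kcal/mol, are about the same.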